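Which bonds have to break, between which atoms, in `CCc1ccc(-[c:5]2[n:8][s:6][c:7](=O)[o:3]2)o1>>CCc1ccc([C:5]#[N+:8][S-:6])o1.O=[C:7]=[O:3]`, and what stands on each side of the arrow?

The step drawn here, read from left to right, is a loss of carbon dioxide from a 1,3,4-oxathiazol-2-one to a nitrile sulfide.

C5-O3 and S6-C7 are the two bonds that break, and the drawing has no bond forming between atoms that were apart. C7-O3 rises to a double bond. C5-N8, a ring bond on the left, is drawn as a triple bond on the right. The left side is one molecule, built on a five-membered ring of the atoms C5, N8, S6, C7 and O3. C7 stands between S6 and O3 and carries an exocyclic carbonyl oxygen. C5 stands between O3 and N8 and bears a furan ring, attached through a furan carbon next to the furan oxygen; the other carbon next to that oxygen carries an ethyl group. The right side has two molecules. One is `CCc1ccc([C:5]#[N+:8][S-:6])o1`, an open chain of C5, N8 and S6 with the furan ring on C5, a formal positive charge on N8 and a formal negative charge on S6, where S6 has N8 as its single neighbour. The other is `O=[C:7]=[O:3]`, in which C7 holds O3 and the former carbonyl oxygen, each by a double bond.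

One set of geometries, optimised at B3LYP-D3(BJ)/def2-SVP, serves both levels; the comparison is of electronic energies in the gas phase; a reaction energy is the difference between the separate, relaxed molecules of the two sides. The reaction energy of this step is 13.2 kcal/mol at B3LYP-D3(BJ)/def2-SVP, 11.0 kcal/mol at B3LYP-D3(BJ)/def2-TZVP: a shift of -2.2 kcal/mol. Over 261 counted steps of this class, the same change of level shifts the reaction energy by -2.9 kcal/mol in the median, by -3.2 kcal/mol to -2.2 kcal/mol in eight of ten; among those counted, this step lies at the upper end of that span. On a further step of the class, the reaction energy at B3LYP-D3(BJ)/def2-TZVP is estimated as the one at B3LYP-D3(BJ)/def2-SVP less 2.9 kcal/mol, allowing 0.7 kcal/mol, as far as that span reaches from the median; what the margin covers is the shift's spread among the counted steps, not the error of either level. This step by the rule: 13.2 kcal/mol less 2.9 kcal/mol comes to 10.3 kcal/mol, where B3LYP-D3(BJ)/def2-TZVP gives 11.0 kcal/mol; the difference, 0.7 kcal/mol, is inside the margin. On the same geometries the more reliable ωB97M-V/def2-TZVP gives this step a reaction energy of +21.6 kcal/mol.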